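On the aryl ring of the reactant in `N1(CCN(Cc2ccc(cc2)C(N(c2ccc(C)c(OCc3cnc4c(cc([nH]4)C(OC)=O)c3)[c:6]2)C[CH:8]=[CH2:5])=O)CC1)C>>N1(Cc2ccc(cc2)C(=O)N2C[C@@H:8]([c:6]3c2ccc(C)c3OCc2cc3cc(C(=O)OC)[nH]c3nc2)[CH2:5])CCN(CC1)C`, the radical carbon C6 sits between the carbon bearing the ether oxygen and the carbon bearing the amide nitrogen. That nitrogen also carries an allyl group, whose internal alkene carbon is C8 and whose terminal carbon is C5. What happens here is an attack of an aryl radical on an allyl group that makes a five-membered ring. One bond forms, C8-C6, and C5-C8 drops to a single bond. In the product C5 is a radical methylene end. The forecaster reasoned that an aryl radical would be very reactive and that turning a pi bond into an aryl-carbon sigma bond would release much energy. The transition state should therefore be early, with a long forming C8-C6 bond. The forecaster judged that the short tether would suit the approach to C8 fairly well. The forecaster thought that weak contacts in the relaxed reactant would have to be given up, and that this would add to the barrier. The remote ester, the pyridine-type ring and the piperazine should act as spectators. How long is the forming bond at the saddle point? The computation finds C8-C6 at 2.29 Å at the saddle point. For this distance, the forecast of 2.30 Å for C8-C6 is 0.01 Å longer than the calculated value. The alkene bond appears with C5-C8 at 1.32 Å at the reactant end, C5-C8 measuring 1.35 Å in the transition structure and C5-C8 measuring 1.48 Å at the path's product end. How high is the barrier? A neural network potential named OrbMol v2 yielded both geometries and energies. Gas-phase electronic energy is meant, counted from the minimum at the start of the path. The step has a barrier that comes to 2.7 kcal/mol. The blind guess of 6.0 kcal/mol for the barrier lies 3.3 kcal/mol over the calculated value. The energy balance of the step is a -32.2 kcal/mol reaction energy from one end of the path to the other. The path began from one initial conformer. The potential was trained to match ωB97M-V/def2-TZVPD.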